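Start with what the forecaster could see, and what it could not. It had the two drawn structures, the list of bonds that change, the chair shape that was asked about, and the level and medium. It had no energy, no length and no bond order from the calculation.

Look at the reactant yourself: `c1ccc(/[CH:2]=[CH:6]/[O:7][CH2:8][CH:9]=[CH2:5])nc1`. A pyridine ring carries C2. From C2 you walk to C6, to O7, to C8, to C9 and on to C5. Now look at the product, `c1ccc([C@@H:2]([CH2:5][CH:9]=[CH2:8])[CH:6]=[O:7])nc1`. What has happened? C2-C5 forms and O7-C8 breaks. C6-O7 rises to a double bond, and so an aldehyde appears. C8-C9 rises to a double bond as well. C2-C6 drops to a single bond, and C9-C5 drops to a single bond too. The reacting atoms make a ring of six atoms at the saddle point, and its shape is a chair.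

How did the forecaster get from there to its guesses? The forecaster reasoned that the pyridyl group on C2 would spread out whatever radical or charge character builds at that carbon. It expected this to bring the barrier somewhat below that of an allyl vinyl ether without substituents. The forecaster thought that the same spreading should encourage a long forming bond. It reasoned that the ring nitrogen next to the point of attachment should steady negative character at C2, and that this would again stretch the forming contact and push the breaking of the carbon-oxygen bond along. On the place of the saddle point the forecaster argued that advanced breaking and only partial forming should balance out to a central transition state.

Now you can turn to the calculation, geometry before energy. What does the forming contact look like at the saddle point? The optimised structure shows a C2-C5 distance of 2.38 Å at the transition state. The forecast of 2.35 Å for C2-C5 came out 0.03 Å too short, which counts as a hit. And the ether bond? Here the same structure has an O7-C8 distance of 1.95 Å. For this second length, the forecast of 1.88 Å for O7-C8 came out 0.07 Å too short, which counts as a hit.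

Lengths alone do not tell you how much bonding is left, so you need a second yardstick. A word on terms: by bond order is meant the Wiberg bond order in the IAO basis, by charge the IAO charge, at B3LYP-D3(BJ)/def2-SVP. On that yardstick the calculation finds that C2-C5 has made 29% of its change in bond order at the transition state, while O7-C8 has made 56% of its change in bond order. If you put the two bonds on one scale, the two forming and breaking bonds have made 43% of their change in bond order on average. Where on the path does that place the saddle point? The blind forecast that the transition state would be central holds: the saddle point is central.

What remains is the height of the climb. You need the convention once: unless something else is named, an energy here is an enthalpy at ωB97M-V/def2-TZVP on geometries from B3LYP-D3(BJ)/def2-SVP in the gas phase, and a barrier is counted from the reactant at its lowest located minimum. With that settled, the rearrangement of this ether comes out with a 30.6 kcal/mol barrier in enthalpy above the reactant at its lowest located minimum at ωB97M-V/def2-TZVP//B3LYP-D3(BJ)/def2-SVP in the gas phase. Against this number, the blind forecast of 28.0 kcal/mol for the barrier in enthalpy above the reactant at its lowest located minimum at ωB97M-V/def2-TZVP//B3LYP-D3(BJ)/def2-SVP in the gas phase came out 2.6 kcal/mol too low.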